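`COC(=O)[C@H]1[C@H](C(F)(F)F)[C@@H:1]2[CH:3]=[CH:8][C@H:4]1[N:9]=[N:7]2`

A: Read the drawing of the reactant first. The ester group sits on the saturated ring carbon bonded to C4, and the trifluoromethyl group sits on the saturated ring carbon bonded to C1. C1 carries N7 and C4 carries N9, and N7 and N9 are doubly bonded to each other. C3 and C8 are the two doubly bonded carbons on the other bridge between C1 and C4.

B: So neither group stands on C1 or C4 itself. Show me the step.

A: The step: `COC(=O)[C@H]1[C@H](C(F)(F)F)[C@@H:1]2[CH:3]=[CH:8][C@H:4]1[N:9]=[N:7]2>>COC(=O)[C@H]1[C@H](C(F)(F)F)[CH:1]=[CH:3][CH:8]=[CH:4]1.[N:9]#[N:7]`. As drawn, from left to right, this step is a retro-Diels-Alder loss of dinitrogen from the bicyclic adduct of an azine and an alkene.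

B: Which bonds change?

A: C4-N9 and N7-C1 break. N9-N7 rises to a triple bond, C4-C8 and C1-C3 each rise to a double bond, and C3-C8 drops to a single bond. The ester and trifluoromethyl groups keep their bonds.

B: What would one expect from the structures alone?

A: The forecaster reasoned that a weak azo linkage giving up very stable dinitrogen and a conjugated diene would make the step strongly downhill. It reasoned that so strongly exothermic a fragmentation should pass an early transition state. The forecaster also guessed a figure for the barrier to losing dinitrogen.

B: And the two breaking bonds?

A: The forecaster reasoned that the inductive pull of the trifluoromethyl group should leave N7-C1 reluctant to lengthen. It expected C4-N9 to change before N7-C1. The forecaster pictured one smooth stage through a single transition state, with no intermediate.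

B: Then follow the path. On what footing?

A: The level is B3LYP-D3(BJ)/def2-SVP in the gas phase and the energies are given in electronic energy, unless something else is named; a barrier is counted from the minimum at the reactant end of the path. The bond orders are of Wiberg's kind, in the IAO basis. Start with C4-N9 and N7-C1: at 4% of the stretch of the path in which the bonds change the electronic energy at B3LYP-D3(BJ)/def2-SVP in the gas phase is 2.0 kcal/mol above the minimum at the reactant end of the path, with C4-N9 at 1.61 Å (bond order 0.84), N7-C1 at 1.63 Å (0.83).

B: Where does the transition state lie?

A: The transition state lies at 24% of the stretch of the path in which the bonds change. The blind forecast that the transition state would be early holds: the two breaking bonds have made 35% of their change in bond order at the transition state, on average: by that measure (under 40% early, over 60% late) it is early; where it lies on the way, in per cent of the stretch, is another measure.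

B: How high is the climb to it?

A: The climb comes out as a barrier in electronic energy above the minimum at the reactant end of the path at ωB97M-V/def2-TZVP//B3LYP-D3(BJ)/def2-SVP in the gas phase that comes to 9.3 kcal/mol. Beside it stands a barrier in electronic energy above the minimum at the reactant end of the path at B3LYP-D3(BJ)/def2-SVP in the gas phase that comes to 6.2 kcal/mol. The blind forecast of 23.0 kcal/mol for the barrier in electronic energy above the minimum at the reactant end of the path at B3LYP-D3(BJ)/def2-SVP in the gas phase came out 16.8 kcal/mol too high.

B: Do C4-N9 and N7-C1 change together or one after the other?

A: The blind forecast that C4-N9 would change before N7-C1 along the path does not hold: along the path N7-C1 and C4-N9 change together. C4-N9 reaches half of its change at 34% of the stretch of the path in which the bonds change. N7-C1 reaches half of its change at 34% of that stretch. For the shape of the profile, the blind forecast that the path would run in one stage holds: along the path the bonds change in one stage.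

B: Where do C4-N9 and N7-C1 stand further along?

A: At 49% of the stretch of the path in which the bonds change the electronic energy at B3LYP-D3(BJ)/def2-SVP in the gas phase is 2.8 kcal/mol below the minimum at the reactant end of the path, with C4-N9 at 2.07 Å (bond order 0.27), N7-C1 at 2.07 Å (0.27). The point at 49% of that stretch is not the path's end: its energy stands 35.5 kcal/mol above the minimum at the product end of the path. The calculation gives a reaction energy of -38.3 kcal/mol in electronic energy between the minima at the two ends of the path at B3LYP-D3(BJ)/def2-SVP in the gas phase.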